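I start with what the forecaster could see. It had the two structures, the list of bonds that change, and the method to be used. It had no energy, no length, no bond order.

The reactant is `[H]/[N:6]=[C:1](\N)[C:8]1(C)[N:4]=[CH:7]1`. I read it slowly. C8 sits in a three-membered ring with N4 and C7. C8 also carries a methyl group and C1. C1 bears an amino group and is doubly bonded to N6, which has one hydrogen. The product is `C[c:8]1[n:4][cH:7][nH:6][c:1]1N`, a five-membered ring running N4, C7, N6, C1, C8. So the job is clear from the drawings. N6-C7 forms. C8-C7 breaks. C7 leaves C8 and ends up between two nitrogens.

Now the reasoning from the structures alone. The forecaster pictured N6 as an internal nucleophile attacking C7. It reasoned that the short link through C1 keeps N6 near the small ring, so that the approach should cost little. The forecaster argued that opening the small ring and closing the imidazole ring should push the step strongly forward. That push would pull the transition state toward the reactant side. The forecaster thought that a carbon-carbon bond must nevertheless be substantially broken before the payoff arrives, which would push it back. Its committed guess for the position was central. The forecaster expected the amino group on C1 to help N6 attack and so to trim the barrier somewhat. It reasoned that cutting a carbon-carbon bond should still cost real energy, so it expected a barrier of middling height. For the geometry it expected C8-C7 to be stretched clearly beyond a single bond without being severed, and it expected N6-C7 to be still a long contact.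

Now I go to the saddle point itself. The reacting atoms form a ring of four atoms there: N6, C1, C8, C7. I take the new bond. The optimised saddle point has N6-C7 measuring 1.57 Å at the transition state. The forecast of 2.05 Å for N6-C7 was 0.48 Å too long. For scale, the same bond ends as N6-C7 measuring 1.36 Å at the product end of the path.

Next the bond that goes. It starts as C8-C7 measuring 1.45 Å at the reactant end of the path. In the calculation I find C8-C7 measuring 1.71 Å at the transition state. On this distance, the forecast of 1.95 Å for C8-C7 was 0.24 Å too long.

What moves at the top? There is a single imaginary frequency of 589i cm-1. Within that mode, of the stretching of the two forming and breaking bonds in the imaginary mode, C8-C7 makes up 83%.

How far has the bonding come? A convention is needed here: bond orders are Wiberg bond orders in the IAO basis and charges are IAO charges. The analysis assigns a bond order of 0.78 for N6-C7 at the transition state and a bond order of 0.51 for C8-C7. In terms of progress, N6-C7 has covered 62% of the way to its product bond order, and C8-C7 has covered 48% of the way to its product bond order. The two forming and breaking bonds have made 55% of their change in bond order on average. Where that places the saddle point on the path: the blind forecast that the transition state would be central holds: this is a central transition state.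

I check the sequence too. Along the path the bonds change in one stage. Within it, along the path C8-C7 lags behind N6-C7.

One look at C7, the carbon that migrates. I see C7 with a charge of 0.04 e at the reactant end of the path and C7 with a charge of 0.23 e at the transition state.

Only the energies are left. The bookkeeping comes before them: barriers are counted from the minimum at the reactant end of the path; unless something else is named they are given in electronic energy, in the gas phase, at B3LYP-D3(BJ)/def2-SVP. The step as a whole has a reaction energy in electronic energy between the minima at the two ends of the path at B3LYP-D3(BJ)/def2-SVP in the gas phase that comes to -51.4 kcal/mol. The climb to the four-atom ring is a barrier in electronic energy above the minimum at the reactant end of the path at B3LYP-D3(BJ)/def2-SVP in the gas phase that comes to 53.3 kcal/mol. The blind forecast of 27.0 kcal/mol for the barrier in electronic energy above the minimum at the reactant end of the path at B3LYP-D3(BJ)/def2-SVP in the gas phase was 26.3 kcal/mol too low.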